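`N[CH:3]1CC(C=O)[NH:6][CH2:1]1`

Let us put the two rings side by side on the board and mark the single change: the group on C3. In `N[CH:3]1CC(C=O)[NH:6][CH2:1]1` that carbon carries an amino group; in `O=CC1C[CH2:3][CH2:1][NH:6]1` it carries a hydrogen in that place. Everything else is the same five-membered ring with its aldehyde group next to N6.

What happens in the step? C1-C3 breaks and the ring opens. H1 leaves C1, the C1-H1 bond breaks, and the C3-H1 bond forms. For the amino member we write `N[CH:3]1CC(C=O)[NH:6][CH2:1]1>>[H]/[C-:1]=[NH+:6]/C(C=O)C[CH2:3]N`. The varied group sits directly on an atom that gives up one bond and takes on another. We have three questions. What does the amino group do to the barrier? How far has each bond at C3 come at the saddle point? Where does the charge sit on the three reacting atoms?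

We start with the energies, and for these barriers are counted from the minimum at the reactant end of the path; unless something else is named they are given in electronic energy, in the gas phase, at ωB97M-V/def2-TZVP//B3LYP-D3(BJ)/def2-SVP. In the calculation, from the hydrogen member to the amino member the barrier in electronic energy above the minimum at the reactant end of the path at ωB97M-V/def2-TZVP//B3LYP-D3(BJ)/def2-SVP in the gas phase goes down by 3.0 kcal/mol, from 79.4 kcal/mol to 76.4 kcal/mol.

Now we look at the two transition states, and here the bond orders are of Wiberg's kind, in the IAO basis and the charges are IAO charges, at B3LYP-D3(BJ)/def2-SVP. The amino group stands on C3. We ask about the ring bond at that carbon: the share of its change in bond order that C3-C1 has made at the transition state of the amino member, 68%, is larger than the share of its change in bond order that C1-C3 has made at the transition state of the hydrogen member, 57%. Next comes the other bond at C3, the one to the migrating hydrogen, where the share of its change in bond order that C3-H1 has made at the transition state of the amino member, 35%, is larger than that at the transition state of the hydrogen member, 29%. For the bond that H1 gives up at C1, the share of its change in bond order that C1-H1 has made at the transition state of the hydrogen member, 29%, and that at the transition state of the amino member, 34%, are about the same.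

Within each member we ask which bond has come further. In the amino case, at the transition state of the amino member, C3-C1 is further along than C3-H1, and at the transition state of the amino member, C3-C1 is further along than C1-H1. In the parent ring, at the transition state of the hydrogen member, C3-H1 is less advanced than C1-C3, and at the transition state of the hydrogen member, C1-H1 is less advanced than C1-C3. As for position along the path, the transition state of the hydrogen member is early, while the transition state of the amino member is central.

Where does the step end? The computed end points tell us that the reaction energy in electronic energy between the minima at the two ends of the path at ωB97M-V/def2-TZVP//B3LYP-D3(BJ)/def2-SVP in the gas phase for the hydrogen member, 47.4 kcal/mol, is lower than that for the amino member, 50.5 kcal/mol.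

Now the charges, atom by atom. At the substituted carbon, the charge on C3 at the transition state of the hydrogen member, -0.39 e, is more negative than that at the transition state of the amino member, -0.07 e. On the migrating hydrogen, the charge on H1 at the transition state of the hydrogen member, 0.17 e, is more positive than that at the transition state of the amino member, 0.13 e. At the carbon that stays on N6, the charge on C1 at the transition state of the hydrogen member, -0.28 e, is more positive than that at the transition state of the amino member, -0.36 e.

Does the charge on C1 go along with the barrier in this pair?

In this pair the lower barrier in electronic energy above the minimum at the reactant end of the path at ωB97M-V/def2-TZVP//B3LYP-D3(BJ)/def2-SVP in the gas phase goes with the more negative charge on C1 at the transition state.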